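Let us begin with what the forecaster had in front of it: the structures, the bonds that change, the level, the medium and the question asked, and not one number from the calculation. We put the same drawing on the board: `C(Cc1n(c(c(n1)CO)Cl)Cc1ccc(-c2c([C@@]([O-:7])(OCC(F)(F)F)[NH+:6]3CCCC3)nccc2)cc1)CC.[c:8]1(cccc[nH:5]1)=[O:1]>>[C@@]([OH:7])([N:6]1CCCC1)(OCC(F)(F)F)c1ncccc1-c1ccc(Cn2c(c(nc2CCCC)CO)Cl)cc1.c1cc[n:5][c:8]([OH:1])c1`. The step is a proton relay by way of 2-pyridone that turns a zwitterionic tetrahedral adduct into the neutral form.

What can we all read off this drawing? One carbon of the substrate carries O7, with its negative charge, and N6, with its positive charge and H6. That carbon also bears a trifluoroethoxy group and a pyridine ring. In the pyridone, N5 carries H5, and C8 carries O1. Four bonds to hydrogen change: O7-H5 forms and H6-O1 forms; N6-H6 breaks and N5-H5 breaks.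

Now we follow the forecaster's thinking, slowly. The forecaster reasoned that this charge pair is very poorly stabilised in the gas phase. It reasoned that the alkoxide at O7 should be a strong base and that the ammonium at N6 should be unusually acidic. It concluded that neutralising the charge pair should be strongly downhill, and it judged the barrier from that. The forecaster thought that some cost should remain because the pyridone gives up its lactam form, mistaking that for the favoured tautomer; for the free molecule in the gas phase, the hydroxypyridine form is slightly more stable.

Then come the hydrogens. The forecaster pictured H5 moving first because the alkoxide pulls hard on it. That would leave a pyridonate-like oxygen at O1, and O1 would then strip H6 from N6. The forecaster expected the highest point to concern the motion of H6, and it expected that point to come somewhat early. At that point N6-H6 should be clearly stretched beyond a normal ammonium bond, while H6-O1 should stay the longer of the two.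

With that on the board, we turn to the calculation. A neural network potential named OrbMol v2 gave coordinates and energies. Counting starts at the starting minimum, in gas-phase electronic energy; at the reactant end the molecules form a single complex.

For the step as drawn, we write down a -1.1 kcal/mol reaction energy between the minima at either end, with the products still together as one complex. At this level, and between these minima, the step is less downhill than the forecaster expected. And what is the barrier? We find a barrier that comes to 4.4 kcal/mol. The blind guess of 3.0 kcal/mol for the barrier lay 1.4 kcal/mol too low. The barrier is counted from a single conformer and arrangement of the partners, and a lower one may exist.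

Now for the bonds, one hydrogen at a time. We take H5 next, with its two partners N5 and O7. The pyridone nitrogen shows N5-H5 measuring 1.05 Å at the reactant end and an N5-H5 distance of 1.36 Å at the saddle. On the other side of H5 we have O7-H5 of length 1.14 Å in the transition state and an O7-H5 distance of 0.99 Å in the path's last minimum. Bond orders are Wiberg's, computed with GFN2-xTB. Beside these distances we write an N5-H5 bond order of 0.35 at the transition state and an O7-H5 bond order of 0.52. Within the pyridone ring, the carbon and its oxygen show an O1-C8 bond order of 1.36.

That leaves H6. The ammonium nitrogen shows an N6-H6 separation of 1.04 Å at the start of the path and an N6-H6 distance of 1.10 Å at the transition state. The guess of 1.20 Å for N6-H6 came out 0.10 Å too long. Beside that distance we note an N6-H6 bond order of 0.69. Turning to O1, we have an H6-O1 bond order of 0.20 and an H6-O1 distance of 1.00 Å at the product end. For O1 we add an H6-O1 distance of 1.47 Å in the transition state. The guess of 1.40 Å for H6-O1 was 0.07 Å too short. The potential was fitted to ωB97M-V in def2-TZVPD. A shift fitted to DFT on like steps lowered the energy of the saddle point by three tenths of a kcal/mol. Electronic energies hold no zero-point energy, and a hydrogen moves in this step.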